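In `[CH2:8]=[NH+:3][CH2-:9].Fc1cc(F)cc([C:2]#[CH:1])c1>>Fc1cc(F)cc([C:2]2=[CH:1][CH2:8][NH:3][CH2:9]2)c1`, you have to make C8-C1 and C9-C2, and you break no bond outright. As drawn, from left to right, this step is a 1,3-dipolar cycloaddition of an azomethine ylide to an alkyne. What do you have on the left? The ylide has C8 as a methylene end, doubly bonded to N3. N3 carries one hydrogen and a formal positive charge, and it is also bonded to C9, a second methylene end with a formal negative charge. The other molecule is a benzene ring with two fluorine atoms, each meta to the alkyne. What sits on the alkyne itself? C2 carries the fluorinated ring, and C1 carries one hydrogen. Now ask which end meets which: the hydrogen-bearing C1 joins C8, and the aryl-bearing C2 joins C9. What do you have on the right? You have one neutral molecule with a five-membered ring of N3, C8, C1, C2 and C9. C8-N3 drops to a single bond, and N3 is an uncharged ring nitrogen bearing its one hydrogen. C1-C2, a triple bond on the left, is a double bond in that ring, with the fluorinated ring on C2. The comparison is of electronic energies in the gas phase; one set of geometries, optimised at B3LYP-D3(BJ)/def2-SVP, serves both levels; a reaction energy is the difference between the separate, relaxed molecules of the two sides. At B3LYP-D3(BJ)/def2-SVP this step's reaction energy is -84.2 kcal/mol; at ωB97M-V/def2-TZVP it is -88.5 kcal/mol; that is a shift of -4.3 kcal/mol. Among the 482 steps counted for this class, the shift has its median at -3.8 kcal/mol; -5.5 kcal/mol to -1.4 kcal/mol holds eight of ten; among those counted, this step lies inside that span. With a further step of this class in hand, its reaction energy at B3LYP-D3(BJ)/def2-SVP less 3.8 kcal/mol stands for the one at ωB97M-V/def2-TZVP; the margin is 2.4 kcal/mol (how far the span above reaches from its median); the margin tells how well the one level can stand in for the other in this class, not how accurate either is. On this step: -84.2 kcal/mol less 3.8 kcal/mol gives -88.0 kcal/mol, against -88.5 kcal/mol at ωB97M-V/def2-TZVP; the difference, 0.5 kcal/mol, is inside the margin.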